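`N[C:9](O)=[O:7].C=[C:8]=[O:11]>>C=[C:8]1[O:11][C:9](N)(O)[O:7]1` is the first reaction, and `[H]/N=C(\C[CH:12]=[CH2:5])[CH:1]=[C:6]=O>>[H]/N=C1\C[CH:12]2[C:6](=O)[CH:1]1[CH2:5]2` is the second reaction. Do their barriers keep their order, and their distance from one another, on the way from electronic energy to free energy?

Ahead of any energy, a sceptic wants to know what is drawn. What goes into the first reaction? Two molecules. One is carbamic acid, `N[C:9](O)=[O:7]`: its carbon C9 bears an amino group, a hydroxyl group and a doubly bonded oxygen, O7. The other is ketene, `C=[C:8]=[O:11]`: its middle carbon C8 holds a double bond to a terminal methylene group and another double bond to the oxygen O11. Which bonds change? C9-O11 forms, and O7-C8 forms. C9-O7 drops to a single bond, and C8-O11 drops to a single bond. No bond breaks. What is there at the end that was absent at the start? The product `C=[C:8]1[O:11][C:9](N)(O)[O:7]1` holds a ring of four atoms in which carbon and oxygen alternate. C9 now carries four single bonds: to the amino nitrogen, to the hydroxyl oxygen, to O7 and to O11. C8 keeps its double bond to the methylene group, which stands outside the ring. The carbonyl groups of both molecules are gone.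

What goes into the second reaction? A single molecule, `[H]/N=C(\C[CH:12]=[CH2:5])[CH:1]=[C:6]=O`. It too has a ketene group: C1 is doubly bonded to C6, and C6 is doubly bonded to an oxygen. C1 is also tied to the carbon of an imine, whose nitrogen bears a hydrogen. The same imine carbon carries a methylene group, and that methylene group is bonded to a terminal vinyl group, in which C12 is doubly bonded to C5. Ketene group and vinyl group are two ends of one chain. Which bonds change here? C1-C5 forms, and C12-C6 forms. C1-C6 drops to a single bond, and C12-C5 drops to a single bond. Again no bond breaks. The product `[H]/N=C1\C[CH:12]2[C:6](=O)[CH:1]1[CH2:5]2` is bicyclic. C1, C5, C12 and C6 make a ring of four carbons. C6 keeps its doubly bonded oxygen and is a ketone carbon in the product. The imine carbon and its methylene neighbour bridge C1 and C12, and the carbon-nitrogen double bond of the imine is drawn unchanged.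

Where are the two alike? Each uses a ketene group, each forms two bonds and breaks none, each turns two double bonds into single bonds, and in each the reacting atoms form a ring of four atoms at the transition state. Where do they part? In the first reaction the ketene gives its carbon-oxygen double bond, the partner is a carbonyl group, and both new bonds join carbon to oxygen. In the second reaction the ketene gives its carbon-carbon double bond, the partner is an alkene, and both new bonds join carbon to carbon. The groups that look on differ too: an amino and a hydroxyl group in one drawing, an imine in the other. Counting what goes in and which atoms react: two molecules go into the first reaction, one into the second reaction; in neither is a hydrogen among the atoms whose bonds form or break.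

Energies need a convention ahead of them, and a sceptic asks for it in full. All barriers here stand at ωB97M-V/def2-TZVP on geometries from B3LYP-D3(BJ)/def2-SVP in the gas phase; the first reaction's barriers are counted from the separated molecules, the second's from the minimum at the reactant end of the path. Temperature 298.15 K; zero-point and thermal terms from a frequency calculation at B3LYP-D3(BJ)/def2-SVP. The first reaction's barrier in kcal/mol: electronic energy 31.5; with zero-point energy 34.2; enthalpy 32.7; free energy (harmonic, 1 atm) 46.4; free energy (low modes after Grimme, 1 M) 44.6. For the second reaction, in kcal/mol: 33.2 in electronic energy, 33.6 with zero-point energy, 32.3 as an enthalpy, 36.0 as a free energy (harmonic, 1 atm), 35.3 as a free energy (low modes after Grimme, 1 M). From 1 atm to 1 M: the first reaction's free-energy barrier, in which two molecules become one saddle point, falls by 1.9 kcal/mol at 298.15 K (RT ln 24.46); the second reaction's, in which one species goes in, stays as it is. Apart from the standard state, the last step moves the first reaction's barrier by +0.1 and the second's by -0.7 kcal/mol: the low modes' treatment after Grimme.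

For the ketene that meets carbamic acid and the ketene that closes on its own vinyl group, the calculation finds that in electronic energy the second reaction's barrier is the higher by 1.7 kcal/mol; in free energy (low modes after Grimme, 1 M) the first reaction's is, by 9.3 kcal/mol: the order has turned round. For the separate pair and the single chain, from enthalpy to free energy (harmonic, 1 atm) the first reaction's barrier shifts by +13.7 and the second reaction's by +3.7 kcal/mol; 10.0 kcal/mol lies between the two steps, and the higher one is the first reaction's. The first reaction's step from enthalpy to free energy (harmonic, 1 atm), +13.7 kcal/mol, by its parts: +10.6 from translation, +4.5 from rotation, -1.4 kcal/mol from vibrations. The second reaction: translation 0.0, rotation +0.2, vibrations +3.5 kcal/mol: together the step of +3.7 kcal/mol from enthalpy to free energy (harmonic, 1 atm). Two molecules become one structure in the one drawing and one molecule stays one in the other; translation and rotation, the motion of whole molecules, move the first reaction's barrier by +15.1 and the second reaction's by +0.2 kcal/mol: in the first reaction the vibrations give back a part of what the lost motion costs. Among computed pairs of reactions, the step from enthalpy to free energy is the higher for the reaction from two molecules, as in 100 of 100 pairs of this kind. Two molecules that move and turn freely become one structure at the saddle point; motions of whole molecules become vibrations, entropy is lost, and at 298.15 K that loss raises the free-energy barrier. The ketene with carbamic acid and the ketene with its own vinyl group have one comparison still open: zero-point energy shifts the second reaction's barrier by +0.4 and the first reaction's by +2.7 kcal/mol; 2.3 kcal/mol lies between the two steps, and the lower one is the second reaction's.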